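Which atoms change partners when these two molecules meet, and what stands on each of them?

Take the groups on the reacting atoms as they are drawn. The left-hand molecule is the carbene `C[C:9][Cl:4]`: C9 carries a methyl group and the chlorine Cl4, and it has two bonds and no hydrogen. Its partner is `C[SiH:2](C)c1cccc(C(F)(F)F)c1`. There Si2 carries two methyl groups, the hydrogen H2 and a benzene ring, and that ring bears a trifluoromethyl group in the meta position to silicon. On the right stands a single molecule, `C[C@@H:9]([Cl:4])[Si:2](C)(C)c1cccc(C(F)(F)F)c1`, which holds every atom of the two on the left.

The step drawn here, read from left to right, is an insertion of a singlet carbene into the Si-H bond of a hydrosilane.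

Now go through the bonds by their labels. Two bonds form, C9-Si2 and C9-H2, and one bond breaks, Si2-H2. H2 passes from Si2 to C9. C9 has four bonds in the product, and its four partners are all different: the methyl carbon, Cl4, the former H2 and Si2. The drawing gives C9 a defined configuration, with one of the two mirror forms written out. Si2 has C9 in the place that H2 held. The new group on silicon is a chloroethyl group, with C9 as its carbon attached to silicon.

Electronic energies in the gas phase are used throughout; the geometries come from B3LYP-D3(BJ)/def2-SVP and stay the same at both levels; by reaction energy is meant the difference between the separate, relaxed molecules of the two sides. This step's reaction energy reads -93.8 kcal/mol at M06-2X/def2-TZVP and -92.0 kcal/mol at ωB97M-V/def2-TZVP: the reaction energy shifts by +1.8 kcal/mol. Over 39 counted steps of this class, the shift has its median at +1.9 kcal/mol; +1.4 kcal/mol to +2.4 kcal/mol holds eight of ten; this step is among those counted and lies inside that span. With a further step of this class in hand, add 1.9 kcal/mol to the value at M06-2X/def2-TZVP, and the result estimates that step's reaction energy at ωB97M-V/def2-TZVP; 0.5 kcal/mol is the margin, as far as that span reaches from the median; the margin is on the shift between the two levels alone, not on how accurate either level is. On this step: -93.8 kcal/mol plus 1.9 kcal/mol gives -91.9 kcal/mol, against -92.0 kcal/mol at ωB97M-V/def2-TZVP, a gap of 0.1 kcal/mol, inside the margin.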